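Exam question: for the step `C[C@H]1C[C@H](O)C=C2[C@]1(C)[C@@H]([C@@H](C)[CH:7]=[O:11])C(=O)CC2.C1CC[C@H]([N:5]1/[CH:8]=[CH:10]\C)[C:6](=O)[OH:4]>>[CH:8](/[C@H:10](C)[C@H:7]([OH:11])[C@@H]([C@H]1C(=O)CCC2=C[C@@H](O)C[C@H](C)[C@]21C)C)=[N+:5]1\[C@@H](CCC1)[C:6]([O-:4])=O`, what does "the barrier" stand for, and how high is it?

Two bonds form and one breaks: C7-C10 and O11-H4 form, and H4-O4 breaks. The proline enamine carries a five-membered ring with a carboxylic acid group on it. H4 is bonded to O4 in the reactant and to O11 in the product. C7-O11 turns into a single bond, C8-C10 turns into a single bond, and N5-C8 turns into a double bond. The product is drawn with a positive charge on N5 and a negative charge on O4. In kind, the step is an addition of a proline enamine to an aldehyde.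

Three questions are open. How high is the saddle point? How far does its height shift with the kind of energy? How far does it shift with the zero of the count?

In what follows, the measure is gas-phase electronic energy, from the separated molecules, if nothing else is said. The origin of the energies and structures is OrbMol v2 (a neural network potential).

The computation finds a barrier of 15.1 kcal/mol, in electronic energy, above the isolated molecules. The path was followed from one starting conformer.

Now the kind of energy. In the treatment after Grimme the entropy of each vibration lies between that of a harmonic oscillator and that of a free rotor, the softer vibrations standing closer to the rotor, while zero-point energy and enthalpy stay harmonic. The free-energy count comes to a barrier of 31.5 kcal/mol, in free energy (low modes treated after Grimme, 1 atm and 298 K), above the separate molecules. Free energy instead of electronic energy lifts the barrier from the separated molecules by 16.4 kcal/mol.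

From where, then, is the barrier counted? A second zero gives a barrier of 28.2 kcal/mol, in electronic energy, above the complex of both partners. From the two partners' complex the electronic barrier is 13.1 kcal/mol higher than from the separate molecules. The free-energy counterpart is a barrier of 29.6 kcal/mol, in free energy, above the partners' complex.

Where does the step lead? It has a reaction energy of 13.4 kcal/mol, in electronic energy, from one end of the path to the other (from the complex, not from the isolated molecules). The potential approximates ωB97M-V/def2-TZVPD. A fit to DFT on steps of this kind lowered the energy of the saddle point by three tenths of a kcal/mol.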